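`C[C@H:1]1[C:3](=O)[O:9][CH2:7][CH:4]=[C:2]1C(F)(F)F>>C/[CH:1]=[C:2](\C(F)(F)F)[CH:4]=[CH2:7].O=[C:3]=[O:9]`

`C[C@H:1]1[C:3](=O)[O:9][CH2:7][CH:4]=[C:2]1F>>C/[CH:1]=[C:2](\F)[CH:4]=[CH2:7].O=[C:3]=[O:9]`

Taken from left to right as drawn, the one reaction is a retro-hetero-Diels-Alder loss of carbon dioxide from a 3,6-dihydro-2-pyranone to a diene and so is the other.

Both reactions take the same form. On the left-hand side of each stands a single molecule, a six-membered ring running C1, C3, O9, C7, C4, C2 and back to C1, with a methyl group on C1, a carbonyl oxygen on C3 and a double bond between C2 and C4. On the right-hand side of each stand two molecules: carbon dioxide, built from C3, O9 and the carbonyl oxygen, and an open-chain diene with the carbon chain C1, C2, C4, C7. The C1-C3 bond breaks, and the C7-O9 bond breaks. C1-C2 rises to a double bond, C4-C7 rises to a double bond, and O9-C3 rises to a double bond. C2-C4 drops to a single bond. The one group that is changed stands on C2: the trifluoromethyl member carries a trifluoromethyl group there, the fluoro member a fluoro group. On the left-hand side, C2 is a ring atom of the C2-C4 double bond. On the right-hand side, C2 is an inner carbon of the diene, the C1-C2 double bond on one side of it and the C2-C4 single bond on the other. On each side, then, the group sits on an atom whose bonds change.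

The four reaction energies are electronic energies, computed for the gas phase; two reaction energies within 1.0 kcal/mol of each other are too close to call; otherwise the more negative one is named as the lower; structures are not part of the comparison: reactants and products are those optimised at B3LYP-D3(BJ)/def2-SVP for both levels; both reaction energies are defined alike: the difference between the separate, relaxed molecules of the two sides, with the left-hand side subtracted.

At B3LYP-D3(BJ)/def2-SVP, 3.9 kcal/mol is computed as the reaction energy of the trifluoromethyl member, -1.5 kcal/mol as that of the fluoro member: a difference of 5.4 kcal/mol, and the fluoro member lies lower.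

The trifluoromethyl member has a reaction energy of 3.4 kcal/mol at ωB97M-V/def2-TZVP, the fluoro member one of -1.4 kcal/mol: a difference of 4.8 kcal/mol, and the fluoro member lies lower.

The difference, the fluoro member's reaction energy less the trifluoromethyl member's, is itself a reaction energy: that of a formal exchange, the fluoro member's reaction run forwards and the trifluoromethyl member's run backwards.

The trifluoromethyl member's reaction energy shifts by -0.5 kcal/mol between B3LYP-D3(BJ)/def2-SVP and ωB97M-V/def2-TZVP; the fluoro member's shifts by +0.1 kcal/mol; with its sign, the difference is -5.4 kcal/mol before and -4.8 kcal/mol after the change, 0.6 kcal/mol apart.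

For 387 pairs from 306 reactions of the class, signs aside, the median is 1.3 kcal/mol for a reaction energy's shift and 0.4 kcal/mol for a difference's change, and 1.2 kcal/mol bounds the change in eight pairs out of ten; a lower member is named at B3LYP-D3(BJ)/def2-SVP in 285 pairs; at ωB97M-V/def2-TZVP that member stays lower in 254, gives way in none, and the call is too close in 31; this pair was itself counted.

If a further pair from the class is to be judged, the difference at B3LYP-D3(BJ)/def2-SVP serves as the estimate at ωB97M-V/def2-TZVP, to within 1.2 kcal/mol eight times out of ten; the lower member stays the lower in 254 of 285 pairs that can be ranked; the 0.4 kcal/mol of a difference compares with 1.3 kcal/mol for a reaction energy on its own: at least double; the counts compare one setting with the other and give no verdict on either level.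

This pair's own difference changes by 0.6 kcal/mol between the two settings, within the rule's 1.2 kcal/mol; at B3LYP-D3(BJ)/def2-SVP as at ωB97M-V/def2-TZVP, the lower reaction energy belongs to the fluoro member.

How often such an estimate holds was counted on some computed cases of the class; for further cases it may hold less often.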